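The forecaster could see the drawn structures, the list of bonds that change, and the method to be used. It could see no energy, no distance and no bond order. The reactant is `C[CH2:6][CH:7](O)[N:3]=[C:5](C)[CH3:9]`, an imine whose nitrogen N3 carries the carbon C7, and C7 in turn bears a hydroxyl group and an ethyl group attached through C6. On the other side of the imine, C5 carries two methyl groups, one of them C9 with the hydrogen H9. The products are `C=C(C)/N=C/O` and ethane, `CC`. Written with labels, the step is `C[C:5](=[N:3][CH:7](O)[CH2:6]C)[CH3:9]>>C[C:5](/[N:3]=[CH:7]/O)=[CH2:9].C[CH3:6]`.

Reading the two sides against each other gives the bookkeeping. C9-H9 breaks and C7-C6 breaks, while C6-H9 forms. The double bond drawn between C5 and N3 in the reactant is drawn between C9 and C5 in the product, and N3 and C7 are joined by a double bond in the product. The six reacting atoms H9, C9, C5, N3, C7 and C6 make up a ring at the transition state.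

The forecaster reasoned that the hydrogen is handed to a saturated carbon that has no pi system to take it up. It reasoned that a carbon-carbon single bond would have to give way while H9 approaches C6 from the front side, with poor overlap, and that the barrier should therefore be very high. The forecaster thought the hydroxyl group on C7 would ease this somewhat by supporting developing positive character at that carbon. On the geometry, the forecaster pictured the ethyl group as greatly pulled away from C7. It expected the hydrogen to lie roughly between the two carbons. The forecaster argued that C6 would need to detach considerably before it could accept H9, so that H9 should stay a little closer to C9 than to C6. Weighing advanced heavy-atom cleavage against a partly transferred hydrogen, the forecaster judged that the transition state would be central.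

The RGD1 data set gives the saddle point and the energies: electronic energies at B3LYP-D3/TZVP in the gas phase, each side as the set optimised it, each molecule on its own. Ours, on the set's geometries, are the bond orders (Wiberg, IAO basis) and the IAO charges, at B3LYP-D3(BJ)/def2-SVP. The set assigned the saddle point to this reaction with a trained classifier, and it reports no path followed from it at a DFT level.

I take the geometry of the six-atom ring to begin with, and in it the hydrogen being handed over. On the side that gives it up, the optimised saddle point has a C9-H9 distance of 1.28 Å at the transition state. As to that distance, the forecast of 1.32 Å for C9-H9 is 0.04 Å longer than the calculated value and counts as a hit. On the receiving side the same structure shows a C6-H9 distance of 1.54 Å. The forecast of 1.50 Å for C6-H9 is 0.04 Å shorter than the calculated value and counts as a hit. The third bond of the set is the one between the ethyl group and the rest of the molecule, and here the saddle point has a C7-C6 distance of 2.43 Å, with a C7-C6 bond order of 0.32.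

The bond orders tell how much of each change is done in this one picture. For the two bonds to hydrogen, C9-H9 has made 39% of its change in bond order, and C6-H9 has made 36% of its change in bond order. For the carbon-carbon bond, C7-C6 has made 67% of its change in bond order. Over the set, the three forming and breaking bonds have made 47% of their change in bond order on average. The three bonds of the imine backbone show a C9-C5 bond order of 1.28, a C5-N3 bond order of 1.43 and a C7-N3 bond order of 1.43. On where the saddle point sits between the two sides: the blind forecast that the transition state would be central holds: the saddle point is central.

That leaves the energies. For the step as written, the data set has a reaction energy of 13.4 kcal/mol. The way back, from ethane and the hydroxy-substituted product, has a 47.6 kcal/mol reverse barrier above the separate products. In the forward direction the calculation finds a barrier of 61.0 kcal/mol above the reactant. For this height, the blind forecast of 90.0 kcal/mol for the barrier lies 29.0 kcal/mol over the calculated value.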